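What sits on the reacting atoms? In `C#[C:1][C:5](=O)O` the alkyne carbon C1 carries the carboxyl carbon C5 as its one substituent, and the other alkyne carbon bears a hydrogen. C5 bears a carbonyl oxygen and a hydroxyl group. In `C=[C:8]=[C:4](C)C` C8 is the central carbon of the allene: a methylene group stands on one side of it and C4 on the other. C4 carries two methyl groups, and C8 carries no substituent at all.

Which bonds can change? The pair has two channels. In both of them C5-C1 breaks, and C4-C8 drops to a single bond. C1 and C5 each gain a bond to one of the two allene carbons, and the channels differ in which.

Channel 2 is drawn as `C#[C:1][C:5](=O)O.C=[C:8]=[C:4](C)C>>C#[C:1][C:4](C)(C)[C:8](=C)[C:5](=O)O`. There C4-C1 forms and C8-C5 forms. In the product the alkyne unit sits on C4 and the carboxyl group on C8: `C#CC(C)(C)C(=C)C(=O)O`.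

Channel 1 is drawn as `C#[C:1][C:5](=O)O.C=[C:8]=[C:4](C)C>>C#[C:1][C:8](=C)[C:4](C)(C)[C:5](=O)O`. There C4-C5 forms and C8-C1 forms. In its product, `C#[C:1][C:8](=C)[C:4](C)(C)[C:5](=O)O`, the carboxyl group sits on C4 and the alkyne unit on C8. In each channel the reacting atoms C1, C5, C4 and C8 form a ring of four atoms at the transition state.

Which channel should have the lower barrier, judging from the drawn structures alone? The forecaster pictured a polar transition state. It reasoned that the carboxyl group would depart from C1 carrying electron density. It argued that the allene would have to supply electron density to C1. It expected positive character at the allene carbon that accepts the carboxyl group. In channel 1 that carbon would be C4, and its two methyl groups should stabilise the charge well. In channel 2 the positive character would sit at C8, which the forecaster judged a poorer site for it. The forecaster thought that the dimethyl carbon would make a poor partner for C1 in channel 2. The forecaster expected that channel 1 would have the lower barrier by a clear margin.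

Now the barriers. The energies are the RGD1 data set's own, at B3LYP-D3/TZVP; the set assigned each saddle point to its reaction with a trained classifier and reports no path followed from any of them at a DFT level; bond orders and charges are ours, at B3LYP-D3(BJ)/def2-SVP on the data set's geometries. Energies are given in electronic energy at B3LYP-D3/TZVP in the gas phase, unless something else is named, and a barrier is counted from the separate reactants, each as the data set optimised it on its own. The blind forecast that channel 1 would have the lower barrier does not hold: the barrier in electronic energy at B3LYP-D3/TZVP in the gas phase (above the separate reactants, each as the data set optimised it on its own) on channel 1, 71.4 kcal/mol, is higher than that on channel 2, 59.5 kcal/mol. On the size of the gap: the blind forecast of 5.0 kcal/mol for the gap by which channel 1 would lie below the other, both barriers taken in electronic energy at B3LYP-D3/TZVP in the gas phase (above the separate reactants, each as the data set optimised it on its own), came out 16.9 kcal/mol too large.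

How do the two barriers stand side by side? Channel 2 has the lower barrier of the two channels told here, and the barrier in electronic energy at B3LYP-D3/TZVP in the gas phase (above the separate reactants, each as the data set optimised it on its own) of channel 2 lies 11.9 kcal/mol below that of channel 1.

What of the two products? The reaction energy in electronic energy at B3LYP-D3/TZVP in the gas phase (between the molecules of the two sides, each as the data set optimised it on its own) on channel 1, -36.4 kcal/mol, is lower than that on channel 2, -34.3 kcal/mol.

What does the transition state of channel 2 look like? The optimised structure has 2.23 Å for C4-C1 and 1.55 Å for C8-C5 and 1.68 Å for C5-C1 at the transition state of channel 2. Bond orders are Wiberg bond orders in the IAO basis, at B3LYP-D3(BJ)/def2-SVP on the data set's geometries. How far has each bond come in this picture? In the calculation, C4-C1 has made 23% of its change in bond order at the transition state of channel 2, C8-C5 has made 88% of its change in bond order, and C5-C1 has made 30% of its change in bond order. Within this one picture, at the transition state of channel 2, C4-C1 is less advanced than C8-C5, and C8-C5 is further along than C5-C1 at the transition state of channel 2.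

The questions repeat for channel 1. Its optimised structure has 1.69 Å for C4-C5 and 2.04 Å for C8-C1 and 1.60 Å for C5-C1 at the transition state of channel 1. Put as shares of the change, C4-C5 has made 76% of its change in bond order, C8-C1 has made 29% of its change in bond order, and C5-C1 has made 23% of its change in bond order. Within that picture, C4-C5 is further along than C8-C1 at the transition state of channel 1, and at the transition state of channel 1, C5-C1 is less advanced than C4-C5.

Where do the two saddle points stand between reactant and product? The transition state is central in both channels.

What of the one bond that breaks in both channels? Its length gives the first comparison: C5-C1 at the transition state of channel 2, 1.68 Å, is longer than that bond at the transition state of channel 1, 1.60 Å. Its share of change gives the second: the share of its change in bond order that C5-C1 has made at the transition state of channel 2, 30%, is larger than that at the transition state of channel 1, 23%.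

Does the C5-C1 distance at the transition state go along with the barrier here?

In this pair the lower barrier in electronic energy at B3LYP-D3/TZVP in the gas phase goes with the longer C5-C1 distance at the transition state.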